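The forecaster's first thought on the reaction as drawn, `C1CC1[N+:11]#[C-:6].CO[c:1]1[n:4][n:2][c:10](OC)[n:9][n:8]1>>CO[C@:1]12/[C:6](=[N:11]\C3CC3)[C@:10](OC)([N:2]=[N:4]1)[N:9]=[N:8]2`, concerned the terminal carbon of the isocyanide and the two ring carbons across from each other. As drawn, from left to right, this step is a [4+1] cycloaddition of an isocyanide to a 1,2,4,5-tetrazine. Partner A is `[C-:6]#[N+:11]C1CC1`, which bears C6 and N11, and partner B is `CO[c:1]1[n:4][n:2][c:10](OC)[n:9][n:8]1`, which bears C1, N2, N4, N8, N9 and C10. In partner B the ring has six atoms, with a methoxy group on C1 and another on C10, and these two carbons stand across the ring from each other. In the drawn product C6 is bonded to both C1 and C10, so C6-C1 and C6-C10 are the two bonds that form. The same drawing has N2-N4 and N8-N9 as double bonds, has C1-N4, C1-N8, C10-N2 and N9-C10 as single bonds, and has C6-N11 as a double bond. N11 keeps its cyclopropyl group.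

The forecaster reasoned that C6 should serve as a one-atom component. It reasoned that the same methoxy group on each reacting carbon would make the two forming bonds equivalent. The forecaster thought the methoxy groups should push up the acceptor orbital of the tetrazine and make it a poorer partner. It argued that they should also stabilise the positive character building on C1 and C10. The cyclopropyl group was expected to do little, being remote from the forming bonds. The forecaster expected the loss of ring delocalisation to cost energy at the transition state. It expected the puckering of the ring and the bending of the isocyanide to add to that cost. The two new carbon-carbon bonds should repay this, and the forecaster inferred that the transition state should not be late. The forecaster concluded with one figure for the barrier and one stretched length for both forming bonds, beyond a final single bond. It judged that the transition state would be central, with the ring already bent.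

The energies come next. Unless something else is named, an energy here is an electronic energy at ωB97M-V/def2-TZVP on geometries from B3LYP-D3(BJ)/def2-SVP in the gas phase and a barrier is counted from the separated molecules. The path runs in one stage. The calculation gives a 21.0 kcal/mol barrier at ωB97M-V/def2-TZVP//B3LYP-D3(BJ)/def2-SVP in the gas phase, in electronic energy, above the separated molecules. The blind forecast of 22.0 kcal/mol for the barrier in electronic energy above the separated molecules at ωB97M-V/def2-TZVP//B3LYP-D3(BJ)/def2-SVP in the gas phase proved 1.0 kcal/mol too high, which counts as a hit.

The geometry of that point comes from the optimised transition state, which has a C6-C1 distance of 2.06 Å at the transition state. The forecast of 2.20 Å for C6-C1 proved 0.14 Å too long, which counts as a hit. The other forming bond stands at a C6-C10 distance of 1.89 Å. The forecast of 2.20 Å for C6-C10 proved 0.31 Å too long. At the far end of the path the structure has a C6-C1 distance of 1.58 Å at the product end of the path and a C6-C10 distance of 1.58 Å.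

The frontier orbitals of the two molecules offer another view of the pairing. Partner A has the HOMO of partner A at -8.1 eV at B3LYP-D3(BJ)/def2-SVP and the LUMO of partner A at 0.4 eV at B3LYP-D3(BJ)/def2-SVP, and partner B has the HOMO of partner B at -6.4 eV at B3LYP-D3(BJ)/def2-SVP and the LUMO of partner B at -2.9 eV at B3LYP-D3(BJ)/def2-SVP. Across the two possible pairings, the gap from the HOMO of partner A to the LUMO of partner B at B3LYP-D3(BJ)/def2-SVP, 5.3 eV, is smaller than the gap from the HOMO of partner B to the LUMO of partner A at B3LYP-D3(BJ)/def2-SVP, 6.8 eV.

A further measure of the transition state comes from the electrons, and by bond order is meant the Wiberg bond order in the IAO basis, by charge the IAO charge, at B3LYP-D3(BJ)/def2-SVP. The forming bonds stand at a bond order of 0.36 for C6-C1 at the transition state and a bond order of 0.46 for C6-C10. Inside the ring, the nitrogen-nitrogen bonds show a bond order of 1.56 for N2-N4 and a bond order of 1.63 for N8-N9. Around C1 the ring bonds show a bond order of 1.14 for C1-N8 and a bond order of 1.18 for C1-N4, and around C10 they show a bond order of 1.11 for N9-C10 and a bond order of 1.15 for C10-N2. Outside the ring stands a bond order of 2.41 for C6-N11. Between the partners, partner A has given up 0.20 e of charge at the transition state, and partner B has taken up 0.20 e of charge at the transition state. For the bridging atom the calculation has C6 with a charge of -0.14 e at the reactant end of the path and C6 with a charge of 0.06 e at the transition state.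

Turning to the progress of the forming bonds, C6-C1 has covered 43% of the way to its product bond order, and C6-C10 has covered 55% of the way to its product bond order. On average the two forming bonds stand at 49% of their change in bond order. The blind forecast that the transition state would be central holds: the transition state is central.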